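Start with the groups around the reacting atoms in `C[C:3](=[O:10])[C:9](c1cccnc1)=[C:4]=[O:5].CO[C:7]#[CH:8]>>CO[c:7]1[c:4](=[O:5])[c:9](-c2cccnc2)[c:3](C)[o:10][cH:8]1`. The first partner is an acyl ketene. C9 carries a pyridine ring, joined through the carbon meta to the ring nitrogen, and C9 is bonded to two further carbons: C4, the ketene carbon with O5 on it, and C3, the ketone carbon with a methyl group and O10 on it. The other partner is methoxyacetylene: C7 bears the methoxy group through its oxygen, and C8, at the other end of the triple bond, bears a hydrogen.

Now count what has to join. The ketene partner offers a chain of four atoms, O10, C3, C9 and C4, and the alkyne adds C7 and C8. The drawn product closes a ring of six atoms from exactly these, a pyranone. The product as drawn says which end goes where: O10-C8 forms and C4-C7 forms. The methoxy group therefore stands on C7, beside C4, which keeps O5 as a carbonyl oxygen. C8 keeps its hydrogen and is bonded to the ring oxygen O10. The methyl group stays on C3, and the pyridine ring stays on C9, with C9 bonded to both C3 and C4.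

Two new bonds form and nothing is cut outright, so the rest is a reshuffle of bond orders. Around the old ketone, O10-C3 drops to a single bond and C3-C9 rises to a double bond. C9-C4 drops to a single bond. The ketene unit is gone from the product.

Each number in a solvent rests on single points at the gas-phase geometries, in electronic energy at B3LYP-D3(BJ)/def2-SVP, and is set against the gas phase; the barrier is counted from the complex of the two partners; up to 0.5 kcal/mol counts as about the same. The calculation finds a barrier of 24.4 kcal/mol in the gas phase for this step. With the conductor-like model, acetonitrile raises the barrier by 0.5 kcal/mol; toluene raises it by 0.3 kcal/mol: both count as about the same as in the gas phase. With SMD, acetonitrile lowers the barrier by 0.2 kcal/mol; toluene lowers it by 0.7 kcal/mol: the first counts as about the same as in the gas phase. For toluene SMD leaves the barrier 1.0 kcal/mol below the conductor-like model's, the larger of the two gaps between the models. The charges are IAO charges. The labelled atoms are the ketone oxygen O10 and its carbon C3, the ketene carbons C9 and C4 with O5 on C4, and the alkyne carbons C7 and C8; at them O10-C8 and C4-C7 form, C3-C9 rises to a double bond, O10-C3 and C9-C4 drop to a single bond, and C8-C7 goes from a triple to a double bond. The labelled atoms bear 0.30 e less charge, whatever its sign, at the transition state than at the reactant end of the path. In every 100 steps computed alike whose labelled atoms bear over 0.10 e less charge, signs aside, at the transition state, acetonitrile in the conductor-like model lowers the barrier in 31, raises it in 34 and leaves it about the same in 35: this step belongs to the 35 with about the same barrier; in SMD acetonitrile leaves this step's barrier about the same.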